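The ring in which the bonds change has five atoms, and the labels of `[CH:9]#[N+:1][NH-:5].C1COC(C[C:4]#[CH:2])O1>>C1COC(C[c:4]2[nH:5][n:1][cH:9][cH:2]2)O1` name them: C9, N1 and N5 from the nitrile imine, C2 and C4 from the alkyne. In the nitrile imine, C9 carries a hydrogen and a triple bond to N1, N1 carries a formal positive charge, and N5 carries a hydrogen and a formal negative charge. In the alkyne, C2 is the terminal carbon of the triple bond, and C4 holds the methylene group that leads to the cyclic acetal. Two bonds form, C9-C2 and N5-C4, and the five atoms then stand as a new ring with N1 and N5 adjacent. The step drawn here, read from left to right, is a 1,3-dipolar cycloaddition of a nitrile imine to an alkyne.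

How high is the saddle point on the way to that ring? And does the figure depend on the kind of energy quoted? For the energies that come now, unless something else is named, barriers are counted from the separated molecules and given in electronic energy, in the gas phase, at ωB97M-V/def2-TZVP//B3LYP-D3(BJ)/def2-SVP. The bare electronic energy is where the comparison starts, and the calculation arrives at a barrier of 9.9 kcal/mol at ωB97M-V/def2-TZVP//B3LYP-D3(BJ)/def2-SVP in the gas phase, in electronic energy, above the separated molecules. Zero-point energy is the next term, and with it the step shows a barrier of 10.7 kcal/mol at ωB97M-V/def2-TZVP//B3LYP-D3(BJ)/def2-SVP in the gas phase, in electronic energy with zero-point energy, above the separated molecules. Enthalpy comes next, and the computed step has a barrier of 10.4 kcal/mol at ωB97M-V/def2-TZVP//B3LYP-D3(BJ)/def2-SVP in the gas phase, in enthalpy, above the separated molecules. Set against the electronic value, the barrier, counted from the separated molecules, moves by 0.5 kcal/mol when enthalpy takes the place of electronic energy at B3LYP-D3(BJ)/def2-SVP in the gas phase: the two values count as about the same.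

Free energy is the following term, and here the step stands at a barrier of 21.2 kcal/mol at ωB97M-V/def2-TZVP//B3LYP-D3(BJ)/def2-SVP in the gas phase, in free energy (harmonic, 1 atm), above the separated molecules. The barrier, counted from the separated molecules, rises by 11.3 kcal/mol when free energy (harmonic, 1 atm) takes the place of electronic energy at B3LYP-D3(BJ)/def2-SVP in the gas phase. The treatment of low modes after Grimme places the entropy of each vibration between that of a harmonic oscillator and that of a free rotor, closer to the rotor the softer the vibration, while zero-point energy and enthalpy stay harmonic. With that treatment the saddle point carries a barrier of 22.2 kcal/mol at ωB97M-V/def2-TZVP//B3LYP-D3(BJ)/def2-SVP in the gas phase, in free energy (low modes after Grimme, 1 atm), above the separated molecules. What remains is the standard state. For the harmonic treatment the calculation now returns a barrier of 19.3 kcal/mol at ωB97M-V/def2-TZVP//B3LYP-D3(BJ)/def2-SVP in the gas phase, in free energy (harmonic, 1 M), above the separated molecules, and for the treatment after Grimme it returns a barrier of 20.3 kcal/mol at ωB97M-V/def2-TZVP//B3LYP-D3(BJ)/def2-SVP in the gas phase, in free energy (low modes after Grimme, 1 M), above the separated molecules.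

Where does the step lead? The path shows a reaction energy of -101.7 kcal/mol at B3LYP-D3(BJ)/def2-SVP in the gas phase, in electronic energy, between the minima at the two ends of the path. The step has a reaction energy of -104.8 kcal/mol at ωB97M-V/def2-TZVP//B3LYP-D3(BJ)/def2-SVP in the gas phase, in electronic energy, between the minima at the two ends of the path.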